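`C[S:3]c1ccc(Cl)cc1.C1CC1[C:4](=[O:9])[O:5][OH:2]`

Which of the bonds S3-O2, H2-O9, O2-H2 and O2-O5 have to be made, and which broken, in `C[S:3]c1ccc(Cl)cc1.C1CC1[C:4](=[O:9])[O:5][OH:2]>>C[S@@:3](c1ccc(Cl)cc1)=[O:2].C1CC1[C:4]([OH:9])=[O:5]`? The step drawn here, read from left to right, is an oxidation of a sulfide or thiophene at sulfur by a peracid.

Two bonds form: S3-O2 and H2-O9. Two bonds break: O2-H2 and O2-O5. The peroxide link between O2 and O5 is lost, and H2 ends up on O9.

What does the sulfide bring to the reaction? Its S3 stands between two carbon groups, a methyl group and a benzene ring. That ring bears chlorine para to S3. As drawn, S3 carries no oxygen in the reactant.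

What surrounds the peroxide link in the peracid? The chain runs from C4 through O5 and O2 to H2. C4 carries O9 by a double bond and also bears a cyclopropyl group. That ring has three carbons. O5 has single bonds to C4 and O2, and O2 has single bonds to O5 and H2.

What changes at C4? O5-C4 rises to a double bond, and C4-O9 drops to a single bond.

What is new in the products? One product is a sulfoxide: S3 now bears O2 as well as its methyl group and its ring, with one configuration drawn at sulfur. The other is a carboxylic acid: C4 now bears O5 by a double bond and O9 with the former H2 on it.

Barriers from the separated molecules, in electronic energy, in the gas phase, on geometries optimised at B3LYP-D3(BJ)/def2-SVP. 20.5 kcal/mol at M06-2X/def2-TZVP, 16.7 kcal/mol at ωB97M-V/def2-TZVP: this step's barrier moves by -3.8 kcal/mol between the two. Of its class 56 steps are computed alike: for them that move has a median of -3.1 kcal/mol, and eight of ten lie between -3.6 kcal/mol and -2.9 kcal/mol: this step lies under the lower end of that span. For a next step of this class computed alike: add the class's median to the barrier at M06-2X/def2-TZVP and allow for 0.5 kcal/mol: so near the sum came to the barrier at ωB97M-V/def2-TZVP in eight of ten or more of these steps. For this step the sum is 17.4 kcal/mol and the barrier at ωB97M-V/def2-TZVP 16.7 kcal/mol: 0.7 kcal/mol apart, outside the allowance.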